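Start with `C[CH2:4]O[CH:5]=[O:2]` and `C[C:10]#[N:12]`, the two molecules that go into the first reaction. Beside them put `C[C:7](N)=[O:13]` and `O=[CH:3][CH3:11]`, the two molecules that go into the second reaction. Take the first pair atom by atom, and keep your eye on the labels. The left molecule is ethyl formate. Its formyl carbon C5 carries one hydrogen, a double bond to O2 and a single bond to the ester oxygen, and that oxygen is joined to C4, the methylene carbon of the ethyl group. C4 carries a methyl group and two hydrogens; call one of those hydrogens H4. The right molecule is acetonitrile: C10 holds a methyl group and is tied to N12 by a triple bond, and those two atoms make up the cyano group. Now the second pair. The left molecule is acetamide, in which C7 carries a methyl group, an amino group and a double bond to O13. The right molecule is acetaldehyde, in which C3 carries one hydrogen, a double bond to an unlabelled oxygen and the methyl group C11.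

You can now follow each set of labels across its arrow. The first reaction ends in one molecule, `C/[C:10](=[N:12]/[H])[O:2][CH:5]1O[CH:4]1C`. Read it from the nitrogen end. N12 bears the former H4 in the product, so N12-H4 forms and C4-H4 breaks. A hydrogen that stood on carbon now stands on nitrogen. C10-O2 forms as well, which gives the cyano carbon the former carbonyl oxygen as a new neighbour. C10-N12 drops to a double bond, and C5-O2 drops to a single bond. The remaining change lies at the ester end. C5-C4 forms. C4 and C5 were already linked through the ester oxygen, so the new bond closes a three-membered ring made of those two carbons and that oxygen. The ester oxygen keeps both of its bonds and simply becomes the ring oxygen. C4 holds on to its methyl group and to its other hydrogen, and C5 holds on to its own hydrogen. Count what you have: three bonds form, one bond breaks, and two multiple bonds each drop by one step. Walk round the atoms in play and you pass C4, H4, N12, C10, O2 and C5 and come back to C4: at the transition state the reacting atoms form a ring of six atoms. What stands at the end that was absent at the start? A three-membered ring with one oxygen in it, each of its carbons bearing one hydrogen, and O2 on C5 as a link out to C10. C10 keeps its methyl group and now has a double bond to N12, and N12 bears one hydrogen. The formyl group and the cyano group are both gone.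

The second reaction ends in one molecule too, `C[C:7](N)([O:13][CH:3]=O)[CH3:11]`. Here the eye goes to C7. C7-C11 forms: the methyl group that sat on C3 sits on C7 in the product, and C11-C3 breaks in the same step. C3-O13 forms, and C7-O13 drops to a single bond. O13 ends as a bridge between C7 and C3. C3 keeps its hydrogen and its double bond to the unlabelled oxygen, and C7 keeps its methyl group and its amino group. Count again: two bonds form, one bond breaks, and one double bond drops to a single bond. The atoms in play are C7, C11, C3 and O13, and at the transition state the reacting atoms form a ring of four atoms. At the end C7 has four single bonds, to two methyl groups, to the amino nitrogen and to O13. The amide group and the aldehyde group are gone, and O13 with C3 and its oxygen now makes a formate ester. Every hydrogen of the second reaction stands at the end on the atom that held it at the start.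

Lay the two drawings side by side. Each reaction takes a carbon-oxygen double bond down to a single bond: in each, the oxygen of that bond ends with two single bonds, and the carbon at its other end gains a new carbon neighbour. In each, a group moves from one atom to another: a hydrogen in the first reaction, a methyl group in the second. Each starting pair holds one nitrogen, yet the two nitrogens have different fates: the cyano nitrogen of the first reaction takes part in the change, and the amino nitrogen of the second keeps its bonds. The formate group stands at opposite ends of the two arrows, going in with the first reaction and coming out with the second. The first product holds a ring, and the second product is an open chain. Read across both arrows: one or more of the bonds that form or break in the first reaction end at a hydrogen atom, in the second reaction none does; both start from two molecules and end as one; the two are paired because their electronic barriers lie within 5.0 kcal/mol, their heavy atoms within three, they share no molecule and are not of one class.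

All barriers here stand at ωB97M-V/def2-TZVP on geometries from B3LYP-D3(BJ)/def2-SVP in the gas phase; each barrier is counted from the separated molecules. A frequency calculation at B3LYP-D3(BJ)/def2-SVP gives the zero-point and thermal terms; the temperature is 298.15 K. The barrier of the first reaction, kind by kind, in kcal/mol: 70.2 (electronic energy), 68.0 (with zero-point energy), 67.1 (enthalpy), 79.6 (free energy, harmonic, 1 atm), 77.7 (free energy, low modes after Grimme, 1 M). From electronic energy to free energy, the second reaction's barrier in kcal/mol reads 66.4 (electronic energy), 67.7 (zero-point energy added), 66.4 (enthalpy), 81.6 (free energy, harmonic, 1 atm), 79.1 (free energy, low modes after Grimme, 1 M).

Look again at both arrows: two molecules stand on the left and one on the right. Moving the standard state from 1 atm to 1 M lowers both free-energy barriers by 1.9 kcal/mol at 298.15 K (RT ln 24.46): in each reaction two molecules become one saddle point. The low modes' treatment after Grimme moves the first reaction's barrier by 0.0 and the second's by -0.6 kcal/mol in the last step, apart from the standard state.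

The first reaction's barrier is the higher by 3.8 kcal/mol in electronic energy and the lower by 1.4 kcal/mol in free energy (low modes after Grimme, 1 M): the two have changed places. Step by step, the first reaction's barrier less the second's changes by -3.5 with zero-point energy, by +0.4 on the way to enthalpy, by -2.7 on the way to free energy and by +0.6 kcal/mol in the last step: together -5.2 kcal/mol, from +3.8 kcal/mol in electronic energy to -1.4 kcal/mol in free energy (low modes after Grimme, 1 M); a plus raises the first reaction's barrier against the second's. No other step moves the gap as far as zero-point energy does; among pairs of this kind (a hydrogen at the changing bonds in one reaction alone; both from two molecules to one) drawn as this one is, computed alike, in which one step leads at all, it is that step in 57 of every 100; the parts of zero-point energy and of the last step have opposite signs. Adding zero-point energy moves the first reaction's barrier by -2.2 and the second reaction's by +1.3 kcal/mol: the first reaction's step is the lower by 3.5 kcal/mol.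

C4-H4, the bond that breaks in the ethyl group, sits on the carbon that carries the ester oxygen. Above 2,500 cm-1 the first reaction has nine modes in the two separate molecules and eight at the saddle point, the second nine and nine; in both the first count equals the number of bonds to hydrogen atoms; in the first reaction one bond to hydrogen breaks, C4-H4, and one such mode is missing at the saddle point; in the second reaction none breaks and none is missing. For the bonds to hydrogen in both drawings and for everything else, the first reaction's zero-point step has -4.5 from the modes above 2,500 cm-1 and +2.3 kcal/mol from all other modes together, the second's +0.2 and +1.1 kcal/mol: the part of the modes above 2,500 cm-1 is the lower in the first reaction, by 4.7 kcal/mol. Our pair carries its moving hydrogen in the first reaction: as in 67 of 100 pairs of this kind, the reaction with a hydrogen among the atoms whose bonds form or break has the lower zero-point step; this share is counted over all pairs of the kind, and asks only which zero-point step is the lower. Stretches of bonds to hydrogen make up the modes above 2,500 cm-1; the first reaction's saddle point has one such stretch fewer than the two separate molecules, that of the bond to hydrogen that breaks, and that stretch's zero-point energy comes off the barrier; all other modes together take back 1.2 kcal/mol of the 4.7 kcal/mol that the modes above 2,500 cm-1 put between the two zero-point steps.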